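Cyclopropyl member: `c1ccc([C:2]2=[N:5][C@H:8](C3CC3)[CH2:3]2)cc1>>c1ccc([C:2](/[N:5]=[CH:8]\C2CC2)=[CH2:3])cc1`. Cyanomethyl member: `N#CC[C@@H:8]1[CH2:3][C:2](c2ccccc2)=[N:5]1>>N#CC/[CH:8]=[N:5]\[C:2](c1ccccc1)=[CH2:3]`.

One class holds both reactions shown: taken from left to right as drawn, either one is a four-electron ring opening of a 1-azetine.

Common to the cyclopropyl member and the cyanomethyl member: the left-hand side is a four-membered ring with one nitrogen in it and a phenyl group on it. The ring atoms in sequence are C2, N5, C8 and C3; C2 bears the phenyl group, C2-N5 is the ring double bond, and C3 is a methylene. The right-hand side of each is an open chain running C3, C2, N5, C8, with C3 a terminal methylene and C8 a carbon bearing one hydrogen. The changes are the same for both: C3-C8 breaks, C3-C2 rises to a double bond, N5-C8 rises to a double bond, and C2-N5 drops to a single bond. No two atoms are bonded on the right that were unbonded on the left. The one group that differs is on C8: a cyclopropyl ring in the cyclopropyl member, and a methylene carrying the cyano group in the cyanomethyl member. It is attached directly to an atom whose bonds change, on both sides: on the left C8 is the ring carbon between N5 and C3, on the right the chain end double-bonded to N5.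

A reaction energy is, for both members, the difference between the reactant and the product, each at its lowest located minimum, left-hand side subtracted from right-hand side; only the kind of energy changes; level and medium stay B3LYP-D3(BJ)/def2-SVP and the gas phase; reaction energies are ranked with their signs, the more negative being the lower, and not ranked at 1.0 kcal/mol or less apart; neither kind of energy has structures of its own: structures and harmonic frequencies are those of B3LYP-D3(BJ)/def2-SVP; the conditions behind a free energy are an ideal gas at 1 atm for each molecule, and 298.15 K. In electronic energy the reaction energy of the cyclopropyl member is -4.6 kcal/mol and that of the cyanomethyl member 0.5 kcal/mol; the two differ by 5.1 kcal/mol, with the cyclopropyl member the lower. In free energy, -6.0 kcal/mol is computed as the reaction energy of the cyclopropyl member, -1.2 kcal/mol as that of the cyanomethyl member; the cyclopropyl member's reaction energy is the lower of the two, by 4.8 kcal/mol. The difference, the cyanomethyl member's reaction energy less the cyclopropyl member's, is what a formal exchange would cost or give: the cyanomethyl member's reaction forwards together with the cyclopropyl member's backwards. From electronic energy to free energy, -1.4 kcal/mol is the shift of the cyclopropyl member's reaction energy and -1.7 kcal/mol that of the cyanomethyl member's; with its sign, the difference is +5.1 kcal/mol before and +4.8 kcal/mol after the change, 0.3 kcal/mol apart. The count for this class covers 313 pairs built from 264 reactions: one reaction energy shifts by 1.5 kcal/mol and a pair's difference by 0.4 kcal/mol (median sizes); in eight pairs out of ten the difference changes by 1.0 kcal/mol at most; for the 232 pairs that can be ranked in electronic energy, the ranking in free energy is the same in 198, reversed in none and too close to call in 34; this pair is part of that count. Looking ahead to the next pair of this class, carry the difference in electronic energy over unchanged; eight times out of ten the difference in free energy lies within 1.0 kcal/mol of that; the lower member stays the lower in 198 of 232 pairs that can be ranked; for a single reaction energy the median shift is 1.5 kcal/mol, two times the difference's 0.4 kcal/mol or more; whether the harmonic treatment is right in itself, these counts do not say. The rule, applied to this pair, misses by 0.3 kcal/mol, within the 1.0 kcal/mol allowed; the ranking is the same both times: the cyclopropyl member lies lower in electronic energy and in free energy.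

How often such an estimate holds was counted on some computed cases of the class; for further cases it may hold less often.

B3LYP-D3(BJ)/def2-SVP puts the electronic reaction energies too low: on the same geometries ωB97M-V/def2-TZVP gives 0.0 kcal/mol for the cyclopropyl member and +5.0 kcal/mol for the cyanomethyl member. In free energy that makes +3.3 kcal/mol for the cyanomethyl member, which is uphill, not downhill.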